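The bonds to be made and broken are read from the labelled reaction `C[Si](C)(C)O[C@H:9]1C[CH:1]=[CH:2][CH:4]=[CH:6]1>>C[Si](C)(C)O[C:9]1=[CH:6][CH:4]=[CH:2][CH2:1]C1`: H9-C1 has to form and H9-C9 has to break. As drawn, from left to right, this step is a [1,5]-sigmatropic hydrogen shift. The reactant is the trimethylsilyl ether of a cyclohexadienol and the product is a silyl enol ether; each contains one six-membered carbocycle, and the two molecules are made of the same atoms. In the reactant, C9 is a saturated ring carbon with four different neighbours: H9, the oxygen of the trimethylsilyloxy group, the ring carbon C6 and an unlabelled ring methylene. Its configuration is drawn as a stereocentre. The oxygen is bonded to silicon, and the silicon carries three methyl groups. The double bonds of the reactant join C1 to C2 and C4 to C6, and a single bond, C4-C2, links them, so C1, C2, C4 and C6 form a conjugated diene. One end of that diene, C6, is bonded to C9. The other end, C1, carries one hydrogen and is bonded to the same unlabelled methylene as C9, and that methylene closes the ring. The chain C9, C6, C4, C2, C1 counts five carbons, and H9 stands on one end of it in the reactant and on the other end in the product. Four carbon-carbon bonds also change in the same step: C9-C6 rises to a double bond and C4-C2 rises to a double bond, while C6-C4 drops to a single bond and C2-C1 drops to a single bond. In the product, C9 holds no hydrogen; it is a doubly bonded ring carbon that carries the trimethylsilyloxy group, and the diene now runs over C9, C6, C4 and C2. C1 is a saturated ring carbon with two hydrogens, the former H9 and the one it held in the reactant. The product has no stereocentre. C6, C4 and C2 each carry one hydrogen on both sides of the arrow. Among the five chain carbons, C9 alone bears a group other than hydrogen and ring carbons, and the trimethylsilyloxy group keeps its bonds as drawn on both sides.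
A bond's progress is the share made of its change in Wiberg bond order from end to end of the path; the energies, electronic, in the gas phase, at B3LYP-D3(BJ)/def2-SVP, count from the minimum at the reactant end of the path. This step's barrier is 37.6 kcal/mol and its reaction energy -7.8 kcal/mol. The saddle point has H9-C1 at 1.57 Å (bond order 0.41) and H9-C9 at 1.52 Å (bond order 0.43). On the mean the two forming and breaking bonds have come 48% of their way at the saddle point; the 508 steps of its class computed alike show a median of 49%, eight of ten between 47% and 51%: this step lies at the lower edge of that span, within a point of its end. Cut in two at their median reaction energy, -3.4 kcal/mol, these steps stand so: the half with the lower reaction energies has its saddle points at a median of 49%, the other half at 50%: within a point of each other: in this class the two halves do not part; this step is of the half with the lower reaction energies. Over 87 classes computed alike the classes' saddle points lie at a median of 27% in the most downhill third of the classes, by their median reaction energies (-107.9 kcal/mol to -31.5 kcal/mol), of 39% in the middle third and of 51% in the third at the uphill end (-9.5 kcal/mol to +39.7 kcal/mol); this step's class, at -3.4 kcal/mol, stands in the last third; for related steps textbooks know this direction, the more downhill the earlier the saddle point, as the Hammond postulate. Eight of ten or more of the steps of this step's class keep within 2 points of its median; allow for as much on a next step of the class.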